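`C[C:7](Cl)=[C:1]=O.CCC[CH:3]=[O:9]`

Start with the groups, class: a methyl group and a chlorine sit on C7, and a propyl chain and a hydrogen sit on C3, in this reaction: `C[C:7](Cl)=[C:1]=O.CCC[CH:3]=[O:9]>>CCC[C@@H:3]1[C@@:7](C)(Cl)[C:1](=O)[O:9]1`. The step drawn here, read from left to right, is a [2+2] cycloaddition of a ketene with a carbonyl compound to a beta-lactone. What are the two molecules on the left? The ketene is `C[C:7](Cl)=[C:1]=O`: C7 is double-bonded to C1, and C1 is double-bonded to the terminal oxygen. The other molecule, `CCC[CH:3]=[O:9]`, is butanal, an aldehyde, and its carbonyl group is the double bond between C3 and O9. And on the right? You find a single molecule, `CCC[C@@H:3]1[C@@:7](C)(Cl)[C:1](=O)[O:9]1`, with a four-membered ring that holds one oxygen and three carbons. Which bonds are new? Two bonds form: C7-C3 joins the ketene's carbon bearing the chlorine to the aldehyde's carbonyl carbon, and C1-O9 joins the ketene's central carbon to the aldehyde's oxygen. What has gone? Look at the double bonds you have just met: C7-C1 drops to a single bond, and C3-O9 drops to a single bond. C1 is now the carbonyl carbon of a cyclic ester. In the product, C3 and C7 are both drawn as stereocentres, each with its configuration specified. Geometries, harmonic frequencies and energies are all computed at B3LYP-D3(BJ)/def2-SVP in the gas phase; throughout this class two molecules become one; the two reaction energies told here are taken between the separate, relaxed molecules of the two sides, as the product side's energy less the reactant side's. The electronic reaction energy of this step, -37.9 kcal/mol, becomes -33.5 kcal/mol with zero-point energy: the correction amounts to +4.4 kcal/mol. Zero-point energy is what vibrations hold even at absolute zero; two molecules end as one, so free motion has turned into further vibrations, and the product side holds more zero-point energy. Over all 22,029 computed steps in which two molecules become one, whatever their class, none larger than 28 non-hydrogen atoms, the median correction is +4.5 kcal/mol, four in five from +3.4 kcal/mol to +5.6 kcal/mol; a step of an unknown class can go by this: add 4.5 kcal/mol to its electronic reaction energy, give or take 1.1 kcal/mol. That margin comes from the classes counted, most of them cycloadditions, and holds less often outside them. In this class by itself 383 steps are counted: a median correction of +4.8 kcal/mol, with four in five from +4.2 kcal/mol to +5.2 kcal/mol; this step's own correction lies inside that range. With the class known, add 4.8 kcal/mol to a further step's electronic reaction energy to get the one with zero-point energy, with a margin of 0.6 kcal/mol, as far as that range reaches from the median; the margins told here describe the correction's spread, not the reaction energy's accuracy. The coarser rule, worked on this step, gives -33.4 kcal/mol where the calculation has -33.5 kcal/mol: 0.1 kcal/mol apart, inside the coarser rule's margin of 1.1 kcal/mol. The class's rule, worked likewise: -37.9 kcal/mol plus 4.8 kcal/mol gives -33.1 kcal/mol, 0.4 kcal/mol from the computed -33.5 kcal/mol, inside the class's margin of 0.6 kcal/mol; of the two the rule by the count of molecules lands nearer.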